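I start with `C/[N:9]=[C:1](/C)[C:6](O)=[C:8]=O` and read what sits where. N9 carries a methyl group and is drawn with a double bond to C1. C1 carries a methyl group as well and is joined to C6. C6 bears a hydroxyl group and is drawn with a double bond to C8. C8 ends in a doubly bonded oxygen, the ketene end of the chain. The four atoms N9, C1, C6 and C8 stand in a row.

Now the product, `C[N:9]1[C:8](=O)[C:6](O)=[C:1]1C`. N9 is joined to C8 there. The bond N9-C8 forms. C6-C8 drops to a single bond. C6-C1 rises to a double bond. C1-N9 drops to a single bond. The oxygen on C8 stays doubly bonded, and the hydroxyl group stays on C6. Both methyl groups stay where they were. That makes one new bond and three bonds that trade their order, all in one step. At the saddle point the reacting atoms form a ring of four atoms.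

Next I need energies, and a convention for them comes with that. I fix it now: the level is B3LYP-D3(BJ)/def2-SVP in the gas phase and the energies are given in electronic energy, unless something else is named; a barrier is counted from the minimum at the reactant end of the path.

How high is the climb to this saddle point? How much does the number move when the level changes while the structures stay as they are? I begin with the geometry's own level, for which the calculation gives a barrier of 25.3 kcal/mol in electronic energy above the minimum at the reactant end of the path at B3LYP-D3(BJ)/def2-SVP in the gas phase. For the whole step the calculation gives a reaction energy of -5.5 kcal/mol in electronic energy between the minima at the two ends of the path at B3LYP-D3(BJ)/def2-SVP in the gas phase.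

I take the other levels in turn. The nearest in name comes next, and there the calculation gives a barrier of 25.1 kcal/mol in electronic energy above the minimum at the reactant end of the path at B3LYP/def2-SVP//B3LYP-D3(BJ)/def2-SVP in the gas phase. Set against the starting level, in electronic energy in the gas phase, the change from B3LYP-D3(BJ)/def2-SVP to B3LYP/def2-SVP//B3LYP-D3(BJ)/def2-SVP moves the barrier, counted from the minimum at the reactant end of the path, by 0.2 kcal/mol, which counts as about the same. Its value for the step is a reaction energy of -6.5 kcal/mol in electronic energy between the minima at the two ends of the path at B3LYP/def2-SVP//B3LYP-D3(BJ)/def2-SVP in the gas phase.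

I move on to the next name. The calculation gives a barrier of 29.7 kcal/mol in electronic energy above the minimum at the reactant end of the path at M06-2X/def2-TZVP//B3LYP-D3(BJ)/def2-SVP in the gas phase. As for the shift, in electronic energy in the gas phase, the change from B3LYP-D3(BJ)/def2-SVP to M06-2X/def2-TZVP//B3LYP-D3(BJ)/def2-SVP raises the barrier, counted from the minimum at the reactant end of the path, by 4.4 kcal/mol. The step comes out with a reaction energy of -6.1 kcal/mol in electronic energy between the minima at the two ends of the path at M06-2X/def2-TZVP//B3LYP-D3(BJ)/def2-SVP in the gas phase.

One name remains. The calculation gives a barrier of 27.9 kcal/mol in electronic energy above the minimum at the reactant end of the path at ωB97M-V/def2-TZVP//B3LYP-D3(BJ)/def2-SVP in the gas phase. For the step it gives a reaction energy of -7.2 kcal/mol in electronic energy between the minima at the two ends of the path at ωB97M-V/def2-TZVP//B3LYP-D3(BJ)/def2-SVP in the gas phase. As for the shift, in electronic energy in the gas phase, the change from B3LYP-D3(BJ)/def2-SVP to ωB97M-V/def2-TZVP//B3LYP-D3(BJ)/def2-SVP raises the barrier, counted from the minimum at the reactant end of the path, by 2.5 kcal/mol.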